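Which bonds have to be made and broken in `CO[C:3](=[O:8])[CH-:7][N+:4]#[C:9]c1ccncc1>>CO[c:3]1[o:8][c:9](-c2ccncc2)[n:4][cH:7]1`, and how high is the barrier to that change?

The step drawn here, read from left to right, is a ring closure of a C-acyl nitrile ylide to an oxazole.

One bond is made, C9-O8, and no bond is broken outright. In the same step, C3-O8 drops to a single bond, C7-C3 rises to a double bond, and C9-N4 drops from a triple to a double bond.

Now look at where these atoms sit in the reactant, which is a single open chain. At one end stands the ester group: C3 carries the methoxy group, a double bond to O8 and a single bond to C7. C7 bears one hydrogen and the formal negative charge. C7 is also joined to N4, which bears the formal positive charge and is tied by a triple bond to C9. C9 carries the pyridine ring, attached at the carbon para to the ring nitrogen. O8 and C9 are the two ends of the chain that become bonded, and no second molecule takes part.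

The product is a neutral five-membered ring closed by C9-O8, in which C3 bears the methoxy group, C7 its hydrogen and C9 the pyridine ring.

Both barriers count from the reactant at its lowest located minimum, at B3LYP-D3(BJ)/def2-SVP, with geometries and harmonic frequencies of that level, as an ideal gas at 298.15 K and 1 atm; in this class one molecule passes through the saddle point. Zero-point energy, thermal enthalpy and entropy all change on the way up; the first two changes, and minus the temperature times the third, make the electronic barrier a free energy of activation. The correction of +1.2 kcal/mol carries this step's electronic barrier, 5.8 kcal/mol, to the barrier in free energy, 7.0 kcal/mol. +1.9 kcal/mol is the entropy term by itself: translation and nearly all rotation of the single molecule carry through to the saddle point unchanged. 54 of this class's steps give a median correction of +0.9 kcal/mol; their middle four fifths span 0.0 kcal/mol to +1.6 kcal/mol; the step told here lies inside that range. To estimate a further step of this class, add 0.9 kcal/mol to its electronic barrier and expect to be within 0.9 kcal/mol, as for at least four in five counted steps. Here: 6.7 kcal/mol by the sum, 7.0 kcal/mol by the calculation: 0.3 kcal/mol apart, inside the margin.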